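`Cl[C:10]1=[C:1](c2ccc(Br)cc2)[O:4][C:8](=[O:2])[C:6]1=[O:5]`

Take nothing on trust, and begin with what the ring carries. The reactant is a five-membered ring. C8 bears the carbonyl oxygen O2 and stands between the ring oxygen O4 and C6. C6 bears its own carbonyl oxygen O5 and is joined to C10, which carries the chlorine. C1 carries a bromophenyl group, and a double bond joins it to C10. The step as drawn is `Cl[C:10]1=[C:1](c2ccc(Br)cc2)[O:4][C:8](=[O:2])[C:6]1=[O:5]>>[O+:2]#[C-:8].Cl[C:10]([C:1](c1ccc(Br)cc1)=[O:4])=[C:6]=[O:5]`. As drawn, from left to right, this step is a loss of carbon monoxide from a furan-2,3-dione to an alpha-oxoketene. O4-C8 and C8-C6 both break, so C8 leaves the ring with O2.

The forecaster reasoned that the link between the two carbonyl carbons C8 and C6 was weakened by their adjacent dipoles. Stretching C8-C6 should begin to build the ketene on C6 at once, and O4-C8 would linger as a polarised ester-type bond. The forecaster reasoned that the lone pair on O4 need not collapse toward C1 until C8-C6 had gone a long way. The forecaster expected the path to run in two stages, with C8-C6 changing first and O4-C8 cleaving in the second stage. The forecaster pictured the transition state near the middle of the path. The forecaster judged that the aryl group on C1 and the chlorine on C10 would ease the climb somewhat, but that the loss of carbon monoxide from a ring would still demand energy.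

For the climb, unless something else is named, barriers are counted from the minimum at the reactant end of the path and given in electronic energy, in the gas phase, at B3LYP-D3(BJ)/def2-SVP. For the bonds, charges are IAO charges and bond orders are Wiberg bond orders in the IAO basis.

Where do O4-C8 and C8-C6 stand on the climb? At 24% of the stretch of the path in which the bonds change, the electronic energy at B3LYP-D3(BJ)/def2-SVP in the gas phase is 25.2 kcal/mol above the minimum at the reactant end of the path, with O4-C8 at 1.82 Å (bond order 0.51), C8-C6 at 1.75 Å (0.71).

Which of the two bonds moves first? The blind forecast that C8-C6 would change before O4-C8 along the path does not hold: along the path C8-C6 lags behind O4-C8. How far apart are they? O4-C8 has made half of its change by 25% of the stretch of the path in which the bonds change, and C8-C6 has made half of its change by 44% of that stretch.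

How many stages does the path have? The blind forecast that the path would run in two stages does not hold: the path has a single stage.

Where does the transition state lie? The transition state is reached at 55% of the stretch of the path in which the bonds change. As for its character, the blind forecast that the transition state would be central does not hold: the two breaking bonds have made 74% of their change in bond order at the transition state, on average: by that measure (under 40% early, over 60% late) it is late; where it lies on the way, in per cent of the stretch, is another measure.

How high is that transition state? The calculation gives a barrier of 32.8 kcal/mol in electronic energy above the minimum at the reactant end of the path at ωB97M-V/def2-TZVP//B3LYP-D3(BJ)/def2-SVP in the gas phase. The path's own profile has a barrier of 35.2 kcal/mol in electronic energy above the minimum at the reactant end of the path at B3LYP-D3(BJ)/def2-SVP in the gas phase. The blind forecast of 33.0 kcal/mol for the barrier in electronic energy above the minimum at the reactant end of the path at B3LYP-D3(BJ)/def2-SVP in the gas phase was 2.2 kcal/mol too low.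

And what remains of O4-C8 and C8-C6 beyond the transition state? At 99% of the stretch of the path in which the bonds change, the electronic energy at B3LYP-D3(BJ)/def2-SVP in the gas phase is 31.4 kcal/mol above the minimum at the reactant end of the path, with O4-C8 at 2.50 Å (bond order 0.06), C8-C6 at 2.69 Å (0.05). At 99% of that stretch the path is not yet at its end: the energy there lies 5.5 kcal/mol above the minimum at the product end of the path. The calculation finds a reaction energy that comes to 25.9 kcal/mol in electronic energy between the minima at the two ends of the path at B3LYP-D3(BJ)/def2-SVP in the gas phase. This step's reaction energy is better taken from ωB97M-V/def2-TZVP, which on the same geometries gives +18.3 kcal/mol.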